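What do the drawn structures alone tell? The amino member is `C=[C:9](O)[C:1](=C)[C:8](N)=[O:3]` and the hydroxy member is `C=[C:9](O)[C:1](=C)[C:8](O)=[O:3]`. In both, C9 carries a hydroxy group and a methylene end, C1 carries a methylene end, and C8 sits between C1 and O3. The varied group stands on C8. C8 keeps the same neighbours in reactant and product. It is bonded to C1 and to O3, the two atoms between which C9 moves. The bond C9-O3 forms and C9-C1 breaks, C8-O3 drops to a single bond, and C8-C1 rises to a double bond within an allene, as in `C=C=C(N)OC(=C)O`. The reacting atoms form a ring of four atoms at the transition state.

What would one say before any number is known? The forecaster reasoned that the willingness of O3 to donate to C9 would decide the matter. It reasoned that nitrogen should push electron density through C8 onto O3 more strongly than a hydroxy oxygen would. The forecaster judged that the greater loss of ground-state conjugation in the amide would weigh less than this gain. The forecaster expected the amino member to have the lower barrier, with a gap between the two members.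

An energy needs its convention: barriers are counted from the minimum at the reactant end of the path; unless something else is named they are given in electronic energy, in the gas phase, at ωB97M-V/def2-TZVP//B3LYP-D3(BJ)/def2-SVP. On the order of the two members, the blind forecast that the amino member would have the lower barrier holds: the barrier in electronic energy above the minimum at the reactant end of the path at ωB97M-V/def2-TZVP//B3LYP-D3(BJ)/def2-SVP in the gas phase for the hydroxy member, 89.9 kcal/mol, is higher than that for the amino member, 85.5 kcal/mol. As for the size of the difference, the blind forecast of 2.0 kcal/mol for the gap by which the amino member would lie below the other, both barriers taken in electronic energy above the minimum at the reactant end of the path at ωB97M-V/def2-TZVP//B3LYP-D3(BJ)/def2-SVP in the gas phase, came out 2.4 kcal/mol too small. Stated directly, the barrier in electronic energy above the minimum at the reactant end of the path at ωB97M-V/def2-TZVP//B3LYP-D3(BJ)/def2-SVP in the gas phase of the hydroxy member lies 4.4 kcal/mol above that of the amino member.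

What must be known about the two saddle points? A definition is needed here: by bond order is meant the Wiberg bond order in the IAO basis, by charge the IAO charge, at B3LYP-D3(BJ)/def2-SVP. Which bond at C9 has come further? In the calculation, at the transition state of the amino member, C9-O3 is further along than C9-C1, and at the transition state of the hydroxy member, C9-C1 is less advanced than C9-O3. Set side by side, the two members are about the same in the share of its change in bond order that C9-O3 has made, the share of its change in bond order that C9-C1 has made, the charge on C9 and the charge on C1, all at the transition state. What of the oxygen next to C8? The computed charges differ there: the charge on O3 at the transition state of the amino member, -0.35 e, is more negative than that at the transition state of the hydroxy member, -0.32 e. Where does the step end? At the product side, the reaction energy in electronic energy between the minima at the two ends of the path at ωB97M-V/def2-TZVP//B3LYP-D3(BJ)/def2-SVP in the gas phase for the amino member, 47.2 kcal/mol, and that for the hydroxy member, 46.3 kcal/mol, are about the same. Does the geometry's own level give barriers too? The amino member has a barrier for the amino member of 82.6 kcal/mol in electronic energy above the minimum at the reactant end of the path at B3LYP-D3(BJ)/def2-SVP in the gas phase. The hydroxy member has a barrier for the hydroxy member of 85.9 kcal/mol in electronic energy above the minimum at the reactant end of the path at B3LYP-D3(BJ)/def2-SVP in the gas phase.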